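Let us start with what the board shows. The hydrogen member is `[CH:7]#[N+:5][S-:4].C/[CH:6]=[N:3]/c1ccc(Cl)cc1>>C[C@@H:6]1[S:4][N:5]=[CH:7][N:3]1c1ccc(Cl)cc1`. The difluoromethyl member differs in one group, and its three-atom partner is `FC(F)[C:7]#[N+:5][S-:4]`. In both partners, C7 carries the varied group, N5 stands next to it with a formal positive charge, and S4 closes the unit with a formal negative charge. The other reactant, the imine `C/[CH:6]=[N:3]/c1ccc(Cl)cc1`, is common to both members: C6 carries a methyl group and N3 carries the chlorophenyl ring.

Now we read off what must happen. C7-N3 forms and S4-C6 forms. C7-N5, drawn triple, ends up drawn double, and N3-C6 drops to a single bond. The product `C[C@@H:6]1[S:4][N:5]=[CH:7][N:3]1c1ccc(Cl)cc1` is a five-membered ring. The changed group stands directly on C7, an atom that gains a bond.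

What does swapping hydrogen for difluoromethyl on C7 do to the barrier? And what do we find at the saddle point, bond by bond?

We need an energy now, and a word on how we count it: barriers are counted from the separated molecules; unless something else is named they are given in electronic energy, in the gas phase, at ωB97M-V/def2-TZVP//B3LYP-D3(BJ)/def2-SVP. In the calculation, going from the hydrogen member to the difluoromethyl member lowers the barrier in electronic energy above the separated molecules at ωB97M-V/def2-TZVP//B3LYP-D3(BJ)/def2-SVP in the gas phase by 3.8 kcal/mol, from 2.9 kcal/mol to -0.9 kcal/mol.

Let us look at each saddle point in turn. The group stands on C7. The bond to ask about next is C7-N3, the link from that carbon to the imine nitrogen, and then S4-C6 at the other end of the partner. How far has each come in either member? One convention goes on the board here: bond orders are Wiberg bond orders in the IAO basis, at B3LYP-D3(BJ)/def2-SVP. As for the place on the path, the transition state is early in both members. Bond by bond, the two members are about the same in the mean share of their change in bond order that the two forming bonds have made, the share of its change in bond order that C7-N3 has made and the share of its change in bond order that S4-C6 has made, all at the transition state.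

How evenly do the two new bonds form? The optimised structures give a synchronicity of 0.81 at the transition state of the hydrogen member and a synchronicity of 0.76 at the transition state of the difluoromethyl member.

Where does the step end? For the two products, the reaction energy in electronic energy between the separate, relaxed molecules of the two sides at ωB97M-V/def2-TZVP//B3LYP-D3(BJ)/def2-SVP in the gas phase for the difluoromethyl member, -53.0 kcal/mol, is lower than that for the hydrogen member, -48.4 kcal/mol.

One more comparison of barriers stays on the board: the barrier in electronic energy above the separated molecules at B3LYP-D3(BJ)/def2-SVP in the gas phase for the difluoromethyl member, -4.8 kcal/mol, is lower than that for the hydrogen member, -1.1 kcal/mol.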